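Two bonds break in `CS[C:5]1=[CH:2][C@@H:11]2[C:1](=O)[O:4][C@H:9]1[CH:10]=[C:3]2c1ccccc1>>O=[C:1]=[O:4].CS[c:5]1[cH:9][cH:10][c:3](-c2ccccc2)[cH:11][cH:2]1`: C11-C1 and C9-O4. No bond forms between atoms that stand apart on the left.

As drawn, from left to right, this step is a retro-Diels-Alder loss of carbon dioxide from the bicyclic adduct of a 2-pyrone and an alkyne.

What is the molecule on the left? `CS[C:5]1=[CH:2][C@@H:11]2[C:1](=O)[O:4][C@H:9]1[CH:10]=[C:3]2c1ccccc1` is a bicycle with two bridgehead carbons, C11 and C9, joined by three bridges of two atoms each. One bridge is C2 and C5, with a double bond between them; one is C3 and C10, also with a double bond between them; the third is the cyclic ester unit of C1 and O4, with C1 carrying the carbonyl oxygen. Each ring of this bicycle has six atoms.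

What sits at the reacting atoms? C11 and C9 each carry one hydrogen and are drawn as stereocentres. C11 is bonded to C3, which bears the phenyl group. C9 is bonded to C5, which bears the methylthio group.

What stands on the right? There are two molecules. `O=[C:1]=[O:4]` is carbon dioxide, made of C1, O4 and the carbonyl oxygen. `CS[c:5]1[cH:9][cH:10][c:3](-c2ccccc2)[cH:11][cH:2]1` is a benzene ring built from the two bridgeheads and the two carbon bridges, with C3 and C5 opposite each other and no stereocentre left.

How do the remaining bonds differ between the sides? O4-C1 rises to a double bond. C11-C3, C11-C2, C10-C9 and C9-C5, single on the left, gain double-bond character in the benzene ring. C3-C10 and C2-C5, double on the left, become bonds of that same ring.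

A reaction energy here is the product side's energy less the reactant side's, taken between the separate, relaxed molecules of the two sides; a single level serves throughout, B3LYP-D3(BJ)/def2-SVP in the gas phase, for geometries and harmonic frequencies too; the class is one in which one molecule becomes two; free energies are for ideal gases at 298.15 K, each species at 1 atm. The correction of this step is -12.9 kcal/mol: its reaction energy is -45.6 kcal/mol in electronic energy and -58.5 kcal/mol in free energy. By itself the entropy term is -11.8 kcal/mol: each of the two products has translation and rotation of its own, where the one reactant had a single share; the rest of the correction, -1.1 kcal/mol, is zero-point energy and thermal enthalpy. Leaving the class aside and counting all 8,144 computed steps in which one molecule becomes two, none larger than 24 non-hydrogen atoms, the median of the corrections is -15.1 kcal/mol and four in five fall between -17.1 kcal/mol and -13.3 kcal/mol; so a step of no known class is estimated by its electronic reaction energy less 15.1 kcal/mol, with 2.0 kcal/mol as the margin. The margin is too narrow for some kinds of splitting, though, which take off about 18 kcal/mol. Narrowed to this class (367 counted steps) the median correction is -13.5 kcal/mol and four in five fall between -14.4 kcal/mol and -12.9 kcal/mol; this step's own correction lies at the upper end of that range. The class's rule gives a further step's reaction energy in free energy as its electronic reaction energy less 13.5 kcal/mol, give or take 0.9 kcal/mol, that range's farthest reach from its median; the margins told here describe the correction's spread, not the reaction energy's accuracy. Here the rule by the count of molecules yields -60.7 kcal/mol and the calculation -58.5 kcal/mol: a gap of 2.2 kcal/mol, outside that rule's margin of 2.0 kcal/mol. The class's rule on this step: -45.6 kcal/mol less 13.5 kcal/mol gives -59.1 kcal/mol, 0.6 kcal/mol from the computed -58.5 kcal/mol, inside the class's margin of 0.9 kcal/mol; the nearer estimate is the class's.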